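Take the drawing and read off the groups on and next to the reacting atoms: `C[N+:4](C)([CH2:1][C:9](N1CCCC1)=[CH2:7])[O-:8]>>C[N:4](C)[O:8][CH2:7][C:9](N1CCCC1)=[CH2:1]`. As drawn, from left to right, this step is a [2,3]-Meisenheimer rearrangement of an allylic amine oxide. What sits on N4 in the reactant? Two methyl groups, O8 and C1; N4 carries the formal plus charge and O8 the formal minus charge. And what stands next to C1? C1 is a methylene carbon joined to C9, and C9 holds a pyrrolidine ring through the ring nitrogen, along with a double bond to C7, a methylene end. What does the other side of the arrow look like? The product carries no formal charges: N4 is a neutral amine nitrogen with its two methyl groups and O8, and O8 has C7 as its second neighbour. C7 is a methylene carbon on C9, and C1 is the methylene end of the product's double bond. Which bonds are new, and which are gone? C7-O8 forms, joining the oxygen to the far end of the carbon chain. C1-N4 breaks, and C1 has no bond to nitrogen on the product side. C9-C1 rises to a double bond, and C7-C9 drops to a single bond. Each reaction energy is taken between the reactant and the product, each at its lowest located minimum; one set of geometries, optimised at B3LYP-D3(BJ)/def2-SVP, serves both levels; the energies are electronic, in the gas phase. From B3LYP-D3(BJ)/def2-SVP to ωB97M-V/def2-TZVP this step's reaction energy goes from -16.5 kcal/mol to -13.5 kcal/mol: the reaction energy shifts by +3.0 kcal/mol. Among the 91 steps counted for this class, the shift has a median of +3.3 kcal/mol, eight of ten from +1.3 kcal/mol to +4.1 kcal/mol; this step, one of those counted, lies inside that span. With a further step of this class in hand, the reaction energy at ωB97M-V/def2-TZVP is estimated as the one at B3LYP-D3(BJ)/def2-SVP plus 3.3 kcal/mol, allowing 2.0 kcal/mol (how far that span reaches from its median); the margin tells how well the one level can stand in for the other in this class, not how accurate either is; in this class the margin exceeds half of the median shift (2.0 kcal/mol against 3.3 kcal/mol): eight of ten counted steps shift the same way, by anything from +1.3 kcal/mol to +4.1 kcal/mol, so the rule gives the direction rather than the size. Applied to this step, the rule turns -16.5 kcal/mol into -13.2 kcal/mol (plus 3.3 kcal/mol), where ωB97M-V/def2-TZVP gives -13.5 kcal/mol, a gap of 0.3 kcal/mol, inside the margin; the rule aside, 3.0 kcal/mol separates the value at B3LYP-D3(BJ)/def2-SVP from the value at ωB97M-V/def2-TZVP.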